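The forecaster had the structures, the bonds that change, the level and the medium in front of it. It had no number of the calculation, neither an energy nor a length nor a charge. This is what it had to read: `c1ccc([N+:2](=[CH2:4])[O-:5])cc1.CO[CH:3]=[CH2:7]>>CO[C@H:3]1[O:5][N:2](c2ccccc2)[CH2:4][CH2:7]1`. The step drawn here, read from left to right, is a 1,3-dipolar cycloaddition of a nitrone to an alkene. Partner A is `[CH2:4]=[N+:2]([O-:5])c1ccccc1`, which bears N2, C4 and O5, and partner B is `[CH2:7]=[CH:3]OC`, which bears C3 and C7.

Reading the drawing atom by atom: in partner A, N2 carries the phenyl ring and the formal plus charge, is double-bonded to the methylene carbon C4 and is single-bonded to O5, which carries the formal minus charge. In partner B, C3 carries the methoxy group and is double-bonded to the terminal methylene carbon C7. Two bonds form. C4-C7 joins carbon to carbon, and O5-C3 joins the oxygen of partner A to the methoxy-bearing carbon. C4-N2 drops to a single bond, and C7-C3 drops to a single bond as well. The product has a five-membered ring made of C3, O5, N2, C4 and C7, with the phenyl ring on N2 and the methoxy group on C3.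

The forecaster reasoned that the oxygen lone pair of the methoxy group would raise the occupied orbital of the alkene and concentrate its coefficient on C7. It reasoned that C4-C7 should therefore be the more developed bond at the transition state. The forecaster reasoned that attack at C7 would build positive character on C3 and that the methoxy group would stabilise it by donation. It expected O5-C3 to stay long at the transition state for that reason. The forecaster guessed a figure for each of the two lengths. The forecaster reasoned that a strongly exothermic step with forming bonds still long should have an early transition state. The forecaster thought the phenyl group on N2 would lower the empty orbital of the dipole and help the alkene react. The forecaster thought the same group would also spread the charge of the nitrone, so that the dipole should be no especially reactive one. The forecaster reasoned from the electron-rich alkene and the dispersion-corrected hybrid functional to a figure for the barrier.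

Now the calculation, which follows the exo path, with the reacting atoms in a ring of five atoms at the transition state. The path has a single stage. How far apart are the reacting atoms at the saddle point? The optimised structure has C4-C7 at 2.18 Å at the transition state. The forecast of 2.18 Å for C4-C7 turned out exactly right, which counts as a hit. The other new bond comes with O5-C3 at 2.35 Å. The forecast of 2.40 Å for O5-C3 turned out 0.05 Å too long, which counts as a hit. For scale, the same two bonds come to C4-C7 at 1.53 Å at the product end of the path and O5-C3 at 1.43 Å.

How far have the bonds come in electronic terms? Charges are IAO charges and bond orders are Wiberg bond orders in the IAO basis, at B3LYP-D3(BJ)/def2-SVP. The forming bonds carry a C4-C7 bond order of 0.37 at the transition state and an O5-C3 bond order of 0.21. The bonds of the starting molecules stand at a C4-N2 bond order of 1.36, a C7-C3 bond order of 1.52 and an N2-O5 bond order of 1.19. Counted as progress, C4-C7 has covered 37% of the way to its product bond order, and O5-C3 has covered 22% of the way to its product bond order. The two forming bonds have made 29% of their change in bond order on average. As one figure for the pair, the step has a synchronicity of 0.75 at the transition state. Placing the saddle point along the path: the blind forecast that the transition state would be early holds: this is an early transition state.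

Between the partners, partner B has given up 0.11 e of charge at the transition state, and partner A has taken up 0.11 e of charge at the transition state. Now the frontier orbitals. Partner A has the HOMO of partner A at -6.2 eV at B3LYP-D3(BJ)/def2-SVP and the LUMO of partner A at -1.6 eV at B3LYP-D3(BJ)/def2-SVP. Partner B has the HOMO of partner B at -6.1 eV at B3LYP-D3(BJ)/def2-SVP and the LUMO of partner B at 0.7 eV at B3LYP-D3(BJ)/def2-SVP. The gap from the HOMO of partner A to the LUMO of partner B at B3LYP-D3(BJ)/def2-SVP, 6.9 eV, is larger than the gap from the HOMO of partner B to the LUMO of partner A at B3LYP-D3(BJ)/def2-SVP, 4.6 eV.

Energies come next, and the convention goes down once: energies are given in enthalpy at B3LYP-D3(BJ)/def2-TZVP//B3LYP-D3(BJ)/def2-SVP in the gas phase and a barrier is counted from the separated molecules, unless something else is named. What does each partner pay to reach its shape at the saddle point? The electronic distortion energy of partner B at B3LYP-D3(BJ)/def2-SVP in the gas phase, 7.3 kcal/mol, is smaller than that of partner A, 9.3 kcal/mol. Against that cost stands an electronic interaction energy of -14.8 kcal/mol between the two distorted partners at the transition state at B3LYP-D3(BJ)/def2-SVP in the gas phase. Across the whole step the calculation arrives at a reaction energy of -29.8 kcal/mol between the separate, relaxed molecules of the two sides, in enthalpy at B3LYP-D3(BJ)/def2-TZVP//B3LYP-D3(BJ)/def2-SVP in the gas phase. The height of the saddle point remains. Level after level on the same structures (the saddle point and the minima on both sides, from B3LYP-D3(BJ)/def2-SVP), the barrier in enthalpy above the separated molecules in the gas phase reads 2.5 kcal/mol at B3LYP-D3(BJ)/def2-SVP, 8.6 kcal/mol at M06-2X/def2-TZVP, 8.1 kcal/mol at ωB97M-V/def2-TZVP and 6.4 kcal/mol at B3LYP-D3(BJ)/def2-TZVP. The blind forecast of 11.8 kcal/mol for the barrier in enthalpy above the separated molecules at B3LYP-D3(BJ)/def2-TZVP//B3LYP-D3(BJ)/def2-SVP in the gas phase turned out 5.4 kcal/mol too high. B3LYP-D3(BJ)/def2-TZVP puts this step's reaction energy too high: on the same geometries ωB97M-V/def2-TZVP gives -40.1 kcal/mol in enthalpy.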